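`C[C@H:3]1[C:4](=O)[CH:2]=[C:5]1c1cccc(C(F)(F)F)c1`

The bonds to sort out are C4-C3, C4-C2, C5-C3 and C2-C5, all in `C[C@H:3]1[C:4](=O)[CH:2]=[C:5]1c1cccc(C(F)(F)F)c1>>C/[CH:3]=[C:5](\c1cccc(C(F)(F)F)c1)[CH:2]=[C:4]=O`. The starting material is a four-membered ring ketone with one double bond in the ring. Going round the ring, C4 is the carbonyl carbon, C2 carries a hydrogen and shares the ring double bond with C5, C5 carries a phenyl ring, and C3 carries a methyl group and a hydrogen and is a stereocentre as drawn. C3 closes the ring through its bonds to C4 and C5. The phenyl ring has a trifluoromethyl group meta to the point where it joins C5. For a chemist planning this step, the job is to open the ring at one place: C4-C3 breaks, and no bond forms between atoms that were apart. The other changes stay on the same four carbons: C2-C5 drops to a single bond, C5-C3 rises to a double bond, and C4-C2 rises to a double bond. The product is an open chain with a ketene at one end: C4 is now bonded to C2 and its oxygen alone. C3, now a doubly bonded carbon, has its methyl group drawn on the same side of the new double bond as the phenyl ring on C5.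

We have computed 41 reactions of this reaction's class ourselves and counted them into a card (a summary in numbers, counted over reactions of one class); as drawn, each of them is an electrocyclic ring opening of a cyclobutenone to a vinylketene; these reactions all start from a 4-methylcyclobutenone with a group at position 3; of each the card counts the path that forms the new stereogenic double bond in the (Z) form. At ωB97M-V/def2-TZVP//B3LYP-D3(BJ)/def2-SVP in the gas phase, all energies are electronic; a barrier counts from the minimum at the reactant end of the path. On the card the middle eight tenths of the barriers run from 27.0 kcal/mol to 31.3 kcal/mol, around a median of 27.9 kcal/mol. With each member left out in turn, the median of the others misses its barrier by 1.0 kcal/mol on the mean and comes within two kcal/mol for 83% of them. Left out in its turn, this reaction is given 27.9 kcal/mol. This reaction's calculated barrier is 27.7 kcal/mol. Held against the range that eight in ten of the card's barriers fill, this barrier lies inside it. By 0.2 kcal/mol the estimate is too high: a miss smaller than the card's mean error, 1.0 kcal/mol. At the saddle point, C4-C3: between 2.08 Å and 2.12 Å in eight of ten of the card's reactions, 2.09 Å by the card's estimate, 2.09 Å in the calculation.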